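Start with the ring of six reacting atoms in which the bonds change. Four of them come from the diene `Br/[CH:3]=[CH:4]/[CH:9]=[CH2:1]`: C1, C9, C4 and C3, with the bromine on C3. The other two come from the ketone `C=CC(=O)[CH:7]=[CH2:6]`: C7 and C6, where C7 carries the carbonyl group. The second vinyl group of the ketone keeps its double bond and stays outside the ring.

Can you see the fork? The ends of the diene are C1 and C3, the ends of the reacting double bond are C7 and C6, and you can pair them in two ways. In the meta pairing, C1-C7 and C3-C6 form, as in `Br/[CH:3]=[CH:4]/[CH:9]=[CH2:1].C=CC(=O)[CH:7]=[CH2:6]>>C=CC(=O)[C@@H:7]1[CH2:1][CH:9]=[CH:4][C@H:3](Br)[CH2:6]1`. In the ortho pairing, C1-C6 and C3-C7 form, and the carbon with the bromine ends up next to the carbon with the carbonyl group. Either way, C9-C4 rises to a double bond, while C1-C9, C4-C3 and C7-C6 each drop to a single bond.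

Each pairing then goes by two names, endo and exo, with the same bonds and a different relative configuration in the ring. The meta pairing gives `C=CC(=O)[C@@H]1CC=C[C@H](Br)C1` on the endo path and `C=CC(=O)[C@@H]1CC=C[C@@H](Br)C1` on the exo path. The ortho pairing gives `C=CC(=O)[C@H]1CCC=C[C@H]1Br` on the endo path and `C=CC(=O)[C@H]1CCC=C[C@@H]1Br` on the exo path.

That makes four paths from one pair of molecules. How high is each barrier? Does the pairing make the difference, or the endo and exo name? By bond order is meant the Wiberg bond order in the IAO basis, at B3LYP-D3(BJ)/def2-SVP.

Take the endo meta path. What do the two new bonds look like at the transition state? The optimised structure has C1-C7 at 2.44 Å and C3-C6 at 2.11 Å at the transition state of the endo meta path, and on average the two forming bonds stand at 35% of their change in bond order. Now to the heights: energies are given in electronic energy at ωB97M-V/def2-TZVP//B3LYP-D3(BJ)/def2-SVP in the gas phase, unless something else is named, and a barrier is counted from the separated molecules. This structure comes with a barrier on the endo meta path of 15.3 kcal/mol in electronic energy above the separated molecules at ωB97M-V/def2-TZVP//B3LYP-D3(BJ)/def2-SVP in the gas phase.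

Turn to the endo ortho path, where the new bonds are C1-C6 and C3-C7. Its transition state shows C1-C6 at 2.01 Å and C3-C7 at 2.65 Å at the transition state of the endo ortho path, and on average the two forming bonds stand at 33% of their change in bond order. The calculation finds a barrier on the endo ortho path of 14.3 kcal/mol in electronic energy above the separated molecules at ωB97M-V/def2-TZVP//B3LYP-D3(BJ)/def2-SVP in the gas phase.

Keep the pairing and go to the exo ortho path. Here the saddle point has C1-C6 at 2.03 Å and C3-C7 at 2.58 Å at the transition state of the exo ortho path, and on average the two forming bonds stand at 35% of their change in bond order. This path has a barrier on the exo ortho path of 14.9 kcal/mol in electronic energy above the separated molecules at ωB97M-V/def2-TZVP//B3LYP-D3(BJ)/def2-SVP in the gas phase.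

That leaves the exo meta path, back on C1-C7 and C3-C6. Its optimised structure has C1-C7 at 2.45 Å and C3-C6 at 2.09 Å at the transition state of the exo meta path, and on average the two forming bonds stand at 35% of their change in bond order. The path comes to a barrier on the exo meta path of 15.7 kcal/mol in electronic energy above the separated molecules at ωB97M-V/def2-TZVP//B3LYP-D3(BJ)/def2-SVP in the gas phase.

Now set the barriers side by side. What about the two ortho paths? The barrier in electronic energy above the separated molecules at ωB97M-V/def2-TZVP//B3LYP-D3(BJ)/def2-SVP in the gas phase of the exo ortho path and that of the endo ortho path lie 0.6 kcal/mol apart, which counts as about the same. The endo ortho path and the exo ortho path lie too close to name a winner. And the two meta paths? The barrier in electronic energy above the separated molecules at ωB97M-V/def2-TZVP//B3LYP-D3(BJ)/def2-SVP in the gas phase on the endo meta path, 15.3 kcal/mol, and that on the exo meta path, 15.7 kcal/mol, are about the same. Across the two pairings, the barrier in electronic energy above the separated molecules at ωB97M-V/def2-TZVP//B3LYP-D3(BJ)/def2-SVP in the gas phase on the exo meta path, 15.7 kcal/mol, is higher than that on the endo ortho path, 14.3 kcal/mol. The four paths span a range of 1.4 kcal/mol between the lowest and the highest value of the barrier in electronic energy above the separated molecules at ωB97M-V/def2-TZVP//B3LYP-D3(BJ)/def2-SVP in the gas phase in the series.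

What tells the transition states apart? Their place on the path comes first: the transition state is early in all four paths. Then look at the atoms. In the meta pairing, C3-C6 joins the carbon with the bromine to a methylene end. In the ortho pairing, C1-C6 joins the two methylene ends. Which new bond has come further on each meta path? C3-C6 is further along than C1-C7 at the transition state of the endo meta path, and C3-C6 is further along than C1-C7 at the transition state of the exo meta path. And on each ortho path? C1-C6 is further along than C3-C7 at the transition state of the endo ortho path, and at the transition state of the exo ortho path, C1-C6 is further along than C3-C7. How evenly do the two new bonds form? In rising order of the synchronicity at the transition state: the endo ortho path, 0.55; the exo ortho path, 0.64; the endo meta path, 0.76, and the exo meta path, 0.77, about the same.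

What about the products of the four paths? In rising order of the reaction energy in electronic energy between the separate, relaxed molecules of the two sides at ωB97M-V/def2-TZVP//B3LYP-D3(BJ)/def2-SVP in the gas phase: the exo meta path, -50.5 kcal/mol; the endo meta path, -48.5 kcal/mol, and the endo ortho path, -48.2 kcal/mol, and the exo ortho path, -48.0 kcal/mol, about the same.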